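Bonds to make and bonds to trim in `CC(=O)[N-:8][N+:2](C)=[CH2:4].Cl[C:7]#[CH:1]>>CC(=O)[N:8]1[N:2](C)[CH2:4][CH:1]=[C:7]1Cl`: C4-C1 and N8-C7 form, C4-N2 drops to a single bond, and C1-C7 drops from a triple to a double bond. As drawn, from left to right, this step is a 1,3-dipolar cycloaddition of an azomethine imine to an alkyne.

Take the left-hand molecule, `[CH2:4]=[N+:2](C)[N-:8]C(C)=O`, as drawn. Its chain of three atoms runs C4, N2, N8. C4 is a methylene end, carrying two hydrogens and double-bonded to N2. N2 carries the formal positive charge and a methyl group, and a single bond joins it to N8. N8 carries the formal negative charge and an acetyl group, whose carbonyl takes no part in the bond changes. The right-hand molecule, `[CH:1]#[C:7]Cl`, is chloroethyne: C7 carries the chlorine, C1 carries a hydrogen, and a triple bond joins the two carbons. The ends of the chain are C4 and N8, so these are the two atoms that take up the alkyne. C4 pairs with C1, the carbon bearing hydrogen, and N8 pairs with C7, the carbon bearing chlorine. Each atom pair joined in the reactants stays joined in the product.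

New in `CC(=O)[N:8]1[C:7](Cl)=[CH:1][CH2:4][N:2]1C` is a five-membered ring of N8, N2, C4, C1 and C7, and the formal charges are gone. C4 is now a ring methylene between N2 and C1. C1 still bears its hydrogen, C7 bears both its chlorine and N8, and a double bond joins C1 and C7. N2 bears the methyl group and N8 the acetyl group, both nitrogens now uncharged ring atoms.

Gas phase, electronic energies, barriers from the separated molecules; the geometries come from B3LYP-D3(BJ)/def2-SVP. 7.9 kcal/mol at B3LYP-D3(BJ)/def2-SVP, 11.2 kcal/mol at B3LYP-D3(BJ)/def2-TZVP: this step's barrier moves by +3.3 kcal/mol between the two. Among the 53 steps of its class computed alike the median move is +3.3 kcal/mol; between +2.9 kcal/mol and +4.3 kcal/mol lie eight of ten: this step lies inside that span. Add the class's median to a barrier at B3LYP-D3(BJ)/def2-SVP: in eight of ten or more of these steps the sum lay within 1.0 kcal/mol of the barrier at B3LYP-D3(BJ)/def2-TZVP; on a next step of the class allow for as much. For this step the sum is 11.2 kcal/mol and the barrier at B3LYP-D3(BJ)/def2-TZVP 11.2 kcal/mol: 0.0 kcal/mol apart, within the allowance.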